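The forecaster saw the reaction `O=[C:7]=[CH2:3].CC(Cl)=[C:5]=[O:2]>>C/C(Cl)=[C:5]1\[CH2:3][C:7](=O)[O:2]1`, with the bonds that change, the level and the medium named, and the calculation's numbers stayed hidden from it. The step drawn here, read from left to right, is a [2+2] cycloaddition of two ketenes to a 4-alkylidene beta-lactone (the diketene type). Partner A is `[CH2:3]=[C:7]=O`, which bears C3 and C7, and partner B is `CC(Cl)=[C:5]=[O:2]`, which bears O2 and C5. Bonds C3-C5 and C7-O2 form. The drawn product holds a four-membered ring with an exocyclic double bond. C5 is the ring carbon of that double bond, and the carbon at its other end bears the methyl group and the chlorine.

The forecaster reasoned that the methylene carbon C3 of partner A would be the nucleophilic end and that C5 of partner B would be the electrophilic site. It reasoned that the approach of C3 to C5 should dominate, and that O2 would then close onto C7 as negative charge gathered on that oxygen. A strongly asynchronous closure was therefore expected, with C3-C5 well advanced and C7-O2 only beginning. The forecaster judged that the chlorine next to C5 would make C5 a better electrophile and lower the barrier somewhat, while the methyl group would offset part of that. The forecaster inferred its value for the barrier from these points. The C3-C5 distance was expected to be fairly short, close to that of a substantially formed sigma bond. The C7-O2 distance was expected to be long, with only a weak incipient contact. The forecaster concluded that a well-formed first bond and a barely formed second bond should balance to a central transition state.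

For the energies, barriers are counted from the separated molecules; unless something else is named they are given in electronic energy with zero-point energy, in the gas phase, at ωB97M-V/def2-TZVP//B3LYP-D3(BJ)/def2-SVP. Across the whole step the calculation gives a -29.6 kcal/mol reaction energy in electronic energy with zero-point energy between the separate, relaxed molecules of the two sides at ωB97M-V/def2-TZVP//B3LYP-D3(BJ)/def2-SVP in the gas phase. Next comes the climb. Keeping the structures of the saddle point and of the minima on both sides as B3LYP-D3(BJ)/def2-SVP gave them, the barrier in electronic energy with zero-point energy above the separated molecules in the gas phase is 18.0 kcal/mol at B3LYP-D3(BJ)/def2-SVP, 20.2 kcal/mol at B3LYP/6-31G(d), 18.1 kcal/mol at M06-2X/6-31G(d), 20.1 kcal/mol at ωB97X-D/def2-SVP and 19.9 kcal/mol at ωB97M-V/def2-TZVP. The blind forecast of 24.0 kcal/mol for the barrier in electronic energy with zero-point energy above the separated molecules at ωB97M-V/def2-TZVP//B3LYP-D3(BJ)/def2-SVP in the gas phase was 4.1 kcal/mol too high.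

The frontier orbitals of the separated partners can be compared in both directions. The gap from the HOMO of partner B to the LUMO of partner A at B3LYP-D3(BJ)/def2-SVP, 5.1 eV, is larger than the gap from the HOMO of partner A to the LUMO of partner B at B3LYP-D3(BJ)/def2-SVP, 4.8 eV. The next question is what it costs to deform each partner on the way up. The electronic distortion energy of partner A at B3LYP-D3(BJ)/def2-SVP in the gas phase, 11.6 kcal/mol, is smaller than that of partner B, 31.5 kcal/mol. Against this stands an electronic interaction energy of -27.2 kcal/mol between the two distorted partners at the transition state at B3LYP-D3(BJ)/def2-SVP in the gas phase.

Two distances describe the new carbon-carbon bond: a C3-C5 distance of 1.51 Å at the product end of the path and a C3-C5 distance of 1.62 Å at the transition state. The forecast of 1.85 Å for C3-C5 was 0.23 Å too long. For the new carbon-oxygen bond the corresponding pair is a C7-O2 distance of 1.39 Å at the product end of the path and a C7-O2 distance of 2.46 Å at the transition state. The forecast of 2.40 Å for C7-O2 was 0.06 Å too short, which counts as a hit.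

The electronic structure remains to be read. The charges are IAO charges and the bond orders are of Wiberg's kind, in the IAO basis, at B3LYP-D3(BJ)/def2-SVP. Partner A has given up 0.45 e of charge at the transition state, and partner B has taken up 0.45 e of charge at the transition state. For the two forming bonds the calculation has C3-C5 with a bond order of 0.75 at the transition state and C7-O2 with a bond order of 0.14. Among the bonds already present in the two partners, the optimised structure has C3-C7 with a bond order of 1.18 and C5-O2 with a bond order of 1.46. C3-C5 stands at 75% of its change in bond order, and C7-O2 stands at 14% of its change in bond order. On average the two forming bonds stand at 44% of their change in bond order, with a synchronicity of 0.32 at the transition state. The blind forecast that the transition state would be central holds: this is a central transition state.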